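For the step `CCOC(=O)[C:7](=[O:5])[CH:2]=[C:3]=[O:6].C1C[C:10](=[O:9])C1>>CCOC(=O)[C:7]1=[CH:2][C:3](=[O:6])[O:9][C:10]2(CCC2)[O:5]1`, the question is how high the barrier is and what the transition state looks like.

The forecaster's first thought on these structures was that the chain O5, C7, C2, C3 would act as a four-atom component, with O9 and C10 as the two-atom partner. The forecaster reasoned that C3 would be strongly electrophilic next to its oxygen and the ester-bearing chain. O9 should therefore approach it readily, and C3-O9 should be largely a bond at the transition state. O5 was thought to be a weakly nucleophilic oxygen, and O5-C10 should stay far from its final length. The forecaster reasoned that pyramidalising C10 in the four-membered ring would help and that the ester group on C7 would lower the orbital energy of the chain. A barrier should still exist between two closed-shell carbonyl-type partners, though mild heating could pass it. The forecaster concluded that one bond well formed and the other not yet would place the transition state midway along the path, which it called central.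

Now the answer. The step drawn here, read from left to right, is a [4+2] cycloaddition of an alpha-oxoketene with a carbonyl compound to a 1,3-dioxin-4-one. Partner A is `CCOC(=O)[C:7](=[O:5])[CH:2]=[C:3]=[O:6]`, which bears C2, C3, O5, O6 and C7, and partner B is `[O:9]=[C:10]1CCC1`, which bears O9 and C10. The drawn product has a six-membered ring that shares one carbon with the four-membered ring. In that product O5-C10 and C3-O9 are new bonds, C7-C2 rises to a double bond, and O5-C7, C2-C3 and C10-O9 each drop to a single bond.

The optimised saddle point carries a single imaginary frequency of 204i cm-1, and along the path the bonds change in one stage. The bond to the ketene carbon is the next item, and this structure has a C3-O9 distance of 1.87 Å at the transition state. The forecast of 1.80 Å for C3-O9 was 0.07 Å too short, which counts as a hit. The new ring bond at the oxygen O5 comes next, with an O5-C10 distance of 2.21 Å. The forecast of 2.30 Å for O5-C10 was 0.09 Å too long, which counts as a hit.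

For the climb to this structure, what follows is electronic energy at ωB97M-V/def2-TZVP on geometries from B3LYP-D3(BJ)/def2-SVP in the gas phase wherever nothing else is named, with each barrier counted from the separated molecules. The calculation arrives at a 4.2 kcal/mol barrier in electronic energy above the separated molecules at ωB97M-V/def2-TZVP//B3LYP-D3(BJ)/def2-SVP in the gas phase. The blind forecast of 18.0 kcal/mol for the barrier in electronic energy above the separated molecules at ωB97M-V/def2-TZVP//B3LYP-D3(BJ)/def2-SVP in the gas phase was 13.8 kcal/mol too high. Which partner pays for reaching the saddle point? The electronic distortion energy of partner B at B3LYP-D3(BJ)/def2-SVP in the gas phase, 3.5 kcal/mol, is smaller than that of partner A, 19.4 kcal/mol. Set against that cost is an electronic interaction energy of -23.8 kcal/mol between the two distorted partners at the transition state at B3LYP-D3(BJ)/def2-SVP in the gas phase. The step as a whole delivers a reaction energy of -26.8 kcal/mol in electronic energy between the separate, relaxed molecules of the two sides at ωB97M-V/def2-TZVP//B3LYP-D3(BJ)/def2-SVP in the gas phase.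

How far have the bonds come at the saddle point? The bond orders are of Wiberg's kind, in the IAO basis and the charges are IAO charges, at B3LYP-D3(BJ)/def2-SVP. Partner A has taken up 0.17 e of charge at the transition state, and partner B has given up 0.17 e of charge at the transition state. The ring bonds stand at a bond order of 0.36 for C3-O9 at the transition state and a bond order of 0.16 for O5-C10. C3-O9 stands at 36% of its change in bond order, and O5-C10 stands at 17% of its change in bond order. On average the two forming bonds stand at 26% of their change in bond order, and the computed structure has a synchronicity of 0.64 at the transition state. Where on the path does this place the saddle point? The blind forecast that the transition state would be central does not hold: this is an early transition state.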